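Here is the drawing behind your question of what this nickel alkyl does and what the step costs: `[Ni:6]([CH2:5][CH2:4]c1c(n(C)nc1CC)C(NCc1ccc(cc1)C(C)(C)C)=O)([Br:3])<-[C:1]1N(c2c(cc(C)cc2C)C)C=CN1c1c(C)cc(cc1C)C>>[NiH:6]<-1(<-[C:1]2N(C=CN2c2c(C)cc(cc2C)C)c2c(C)cc(C)cc2C)([Br:3])<-[CH2:5]=[CH:4]1c1c(nn(c1C(=O)NCc1ccc(C(C)(C)C)cc1)C)CC`

Begin at the far end, at the tert-butyl group on the benzene ring. Walk from that ring through a methylene to the amide nitrogen, then across the carbonyl to the pyrazole ring, which also bears a methyl group on nitrogen and an ethyl group on carbon. The pyrazole hangs on C4, which carries H4, the atom to watch. C4 is bonded to C5, and C5 is bonded to Ni6, where the walk ends. What sits on the metal? In the starting complex Ni6 bears a dimesityl imidazolylidene carbene and bromide. What kind of step is this? The change drawn is a beta-hydride elimination at nickel. By the drawing, Ni6-H4 forms while C4-H4 breaks; C4 joins Ni6 as part of the bound alkene. OrbMol v2 (a neural network potential) gave both energies and geometries. The complex was taken as a singlet throughout. At the start H4 and C4 are held by Ni6 in an agostic contact that is not drawn. At the start C5 stands across Ni6 from C1, at the end the former H4 from Br3; forms with the ligands rearranged were not computed.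

The forecaster saw the drawing, the kind of step, the method and a note on the starting form, but no number. The forecaster read the start as a three-coordinate nickel alkyl, its C4-H4 bond already resting against an electron-poor, low-spin metal with an open site, and judged that much of the cost of bringing hydrogen to the metal had been paid. It pictured a short slide of H4 from C4 onto Ni6 while C4 and C5 rotated into a side-on alkene. With C5 held opposite C1, it reasoned, H4 arrived across from bromide, a weak partner that let the new bond form cheaply, and the strong carbene donor ended up opposite the alkene rather than the hydride. The electron-poor pyrazole on C4 seemed likely to loosen the breaking bond and stabilise the new alkene, though its bulk near the mesityl groups added a little strain. A fairly stabilised agostic start counted against the step, yet hydride shifts on nickel looked easy, and the forecaster settled on a cheap climb. Because contact between nickel and hydrogen tightens quickly, it placed a late saddle point, with H4 almost bound to Ni6 and just above a normal hydride length.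

Now follow the atoms around the metal through the calculation. How firmly is H4 still held by C4? In the starting form C4-H4 stands at 1.22 Å, and Ni6-C4 is 2.14 Å in the starting form. In the starting form the angle C4-H4-Ni6 measures 96°. Ni6-C5 is 1.89 Å in the starting form and 2.00 Å at the top of the barrier. At the top of the barrier C5-C4 is 1.40 Å; it is 1.48 Å in the starting form and 1.36 Å in the final form. Ni6-C1 runs from 1.96 Å through 1.91 Å at the top of the barrier to 1.87 Å. Ni6-Br3 is 2.31 Å in the starting form, 2.37 Å at the top of the barrier and 2.40 Å in the final form. And what does the hydrogen do at the metal? In the starting form Ni6-H4 is 1.62 Å, at the top of the barrier 1.44 Å, in the final form 1.44 Å. For Ni6-H4 at the transition state the guess was 1.47 Å, 0.03 Å too long. No length is given for C4-H4 in the transition state, where the method is less certain.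

What, then, does the step cost? OrbMol v2 approximates ωB97M-V/def2-TZVPD, and a small network taught at that level on similar steps corrected the electronic energies. The electronic energies contain no zero-point energy, and a hydrogen moves in this step. Gas-phase electronic energy is meant, measured from the first minimum. The step takes a climb of 2.5 kcal/mol to the saddle point. A single initial conformer lies behind the barrier. How did the forecast do? On the barrier the forecaster offered 7.0 kcal/mol, which is 4.5 kcal/mol too high. The end minus the start is 0.9 kcal/mol, too little to call one the lower. In one direction, forward or back, the barrier is near the error of the method.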